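`C[Se@:6](=[O:9])[C:7]1(C2OCCO2)CCC[CH2:5]1>>C[Se:6][OH:9].C1C[C:7](C2OCCO2)=[CH:5]C1` and `C[Se@:6](=[O:9])[C:7]1(c2c(F)c(F)c(F)c(F)c2F)CCC[CH2:5]1>>C[Se:6][OH:9].Fc1c(F)c(F)c([C:7]2=[CH:5]CCC2)c(F)c1F`

The two reactions shown share their class: either one, taken from left to right as drawn, is a selenoxide syn elimination.

The 1,3-dioxolan-2-yl member and the pentafluorophenyl member share their core: a selenium atom, Se6, carrying a methyl group and O9, and bonded to C7 of a cyclopentane ring. The left-hand side of each reaction holds this one selenoxide, and C5, the ring carbon next to C7, bears the hydrogen H5. The right-hand side of each holds two separate molecules. One of them, the same for both members, is the small selenium compound with the methyl group on Se6. The other is a cyclopentene.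

The right-hand side has a new bond, H5-O9, and C5-C7 rises to a double bond. H5-C5 and C7-Se6 are gone, and as drawn Se6-O9 drops to a single bond.

The one group that is changed stands on C7. In the 1,3-dioxolan-2-yl member it is a saturated five-membered ring holding two oxygens, joined to C7 through the carbon between those oxygens. In the pentafluorophenyl member it is a benzene ring with five fluorines, joined to C7 through its remaining ring carbon. On the left-hand side the group sits on C7, the carbon that also holds Se6, and C5 is the next ring atom along. On the right-hand side the group sits on C7 as well, now a carbon of the ring double bond.

Reactants and products keep their gas-phase structures, and the solvent model is applied to these in a single-point calculation; neither the kind of energy nor the level changes: each number is an electronic reaction energy at B3LYP-D3(BJ)/def2-SVP; either member's reaction energy is a difference between the separate, relaxed molecules of the two sides: right-hand side less left-hand side; a difference of 1.0 kcal/mol or less is too close to call; above that, the lower reaction energy is the more negative or less positive one.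

In the gas phase, 4.6 kcal/mol is computed as the reaction energy of the 1,3-dioxolan-2-yl member, -1.9 kcal/mol as that of the pentafluorophenyl member, so that the pentafluorophenyl member lies 6.5 kcal/mol lower.

Taken in a conductor-like polarizable continuum model of toluene, the reaction energy is 5.1 kcal/mol in the 1,3-dioxolan-2-yl member's case and -1.5 kcal/mol in the pentafluorophenyl member's: the pentafluorophenyl member is lower in reaction energy by 6.6 kcal/mol.

On paper, the pentafluorophenyl member's reaction forwards and the 1,3-dioxolan-2-yl member's backwards add up to an exchange, whose energy is the pentafluorophenyl member's reaction energy less the 1,3-dioxolan-2-yl member's.

The shifts from the gas phase to the conductor-like model of toluene are +0.5 kcal/mol (the 1,3-dioxolan-2-yl member) and +0.4 kcal/mol (the pentafluorophenyl member): the difference goes from -6.5 kcal/mol to -6.6 kcal/mol, a change of 0.1 kcal/mol.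

From 71 reactions of this class 67 pairs were formed and counted: a reaction energy shifts by 0.4 kcal/mol in the median, a difference by 0.5 kcal/mol (sizes only); eight in ten differences change by 0.9 kcal/mol at most; a lower member can be named in the gas phase in 49 pairs: in the conductor-like model of toluene the same member is lower in 44, the other in none, and the call is too close in 5; this pair was itself counted for the class.

Looking ahead to the next pair of this class, the difference in the gas phase serves as the estimate in the conductor-like model of toluene, to within 0.9 kcal/mol eight times out of ten; in 44 of the 49 ranked pairs the lower member stays the same; for a single reaction energy the median shift, 0.4 kcal/mol, is not above the 0.5 kcal/mol by which a difference changes; the counts compare one setting with the other and give no verdict on the continuum model.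

The rule, applied to this pair, misses by 0.1 kcal/mol, within the 0.9 kcal/mol allowed; in the gas phase as in the conductor-like model of toluene, the lower reaction energy belongs to the pentafluorophenyl member.

How often such an estimate holds was counted on some computed cases of the class; for further cases it may hold less often.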